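`C[C:4]#[N+:3][N-:9]c1ccccc1.OC[C:2]#[CH:1]>>C[c:4]1[n:3][n:9](-c2ccccc2)[c:2](CO)[cH:1]1`

`C[C:4]#[N+:3][N-:9]c1ccccc1.C[C:2]#[CH:1]>>C[c:4]1[n:3][n:9](-c2ccccc2)[c:2](C)[cH:1]1`

One class holds both reactions shown: taken from left to right as drawn, either one is a 1,3-dipolar cycloaddition of a nitrile imine to an alkyne.

Same in both: the nitrile imine on the left-hand side, with a methyl group on C4, C4 triple-bonded to N3, N3 joined to N9, and a phenyl group on N9. N3 carries a formal plus charge and N9 a formal minus charge. The alkyne beside it is terminal: C1 is triple-bonded to C2 and holds the hydrogen. Each right-hand side is one uncharged molecule with a five-membered ring of three carbons and two nitrogens. Going round, the ring runs C4, N3, N9, C2, C1 and back to C4. The right-hand side has two bonds that the left-hand side lacks: C4-C1 forms and N9-C2 forms. No link between labelled atoms is gone, but C4-N3 and C1-C2, drawn triple on the left, are ring bonds on the right and no longer triple. The one changed group sits on C2: a hydroxymethyl group in the hydroxymethyl member, a methyl group in the methyl member. On both sides of each reaction its carbon is bonded directly to C2, an atom whose bonds change; in the ring, C2 has N9 and C1 as neighbours. The hydroxyl oxygen of the hydroxymethyl member stands one atom off C2 and has no bond that changes.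

Reaction energies are ranked with their signs, the more negative being the lower, and not ranked at 1.0 kcal/mol or less apart; the four reaction energies are electronic energies, computed at B3LYP-D3(BJ)/def2-SVP; for both members the reaction energy is taken between the separate, relaxed molecules of the two sides, right-hand side less left-hand side; the four numbers rest on the structures optimised in the gas phase.

The reaction energies in the gas phase are -109.9 kcal/mol (the hydroxymethyl member) and -104.6 kcal/mol (the methyl member), so that the hydroxymethyl member lies 5.3 kcal/mol lower.

For the reaction energy in a conductor-like polarizable continuum model of toluene the calculation returns -107.6 kcal/mol for the hydroxymethyl member and -102.8 kcal/mol for the methyl member; the two differ by 4.8 kcal/mol, with the hydroxymethyl member the lower.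

Subtracting the hydroxymethyl member's reaction energy from the methyl member's gives the energy of a formal exchange: the methyl member's reaction forwards, the hydroxymethyl member's backwards.

From the gas phase to the conductor-like model of toluene, +2.3 kcal/mol is the shift of the hydroxymethyl member's reaction energy and +1.8 kcal/mol that of the methyl member's; the difference between the two changes by 0.5 kcal/mol, from +5.3 kcal/mol to +4.8 kcal/mol.

In this class, where 190 pairs of 199 reactions are counted, a reaction energy shifts by 0.8 kcal/mol in the median, a difference by 0.3 kcal/mol (sizes only); eight in ten differences change by 0.7 kcal/mol at most; a lower member is named in the gas phase in 136 pairs; in the conductor-like model of toluene that member stays lower in 126, gives way in none, and the call is too close in 10; this pair is one of the pairs counted for the class.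

For one more pair from the class, the difference in the conductor-like model of toluene can be put equal to the one in the gas phase, a rule that is off by 0.7 kcal/mol or less eight times out of ten; the lower member stays the lower in 126 of 136 pairs that can be ranked; one reaction energy alone shifts by 0.8 kcal/mol in the median, at least double the 0.3 kcal/mol of a difference; whether the continuum model is right in itself, these counts do not say.

Carried over unchanged, this pair's difference would be off by 0.5 kcal/mol, within the 0.7 kcal/mol allowed; the ranking is the same both times: the hydroxymethyl member lies lower in the gas phase and in the conductor-like model of toluene.

How often such an estimate holds was counted on some computed cases of the class; for further cases it may hold less often.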